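`[Pd+:3](<-[OH:4][B-:6]1([c:5]2ccc(F)cc2)OCCO1)(<-[P:1](C1CCCCC1)(C1CCCCC1)C1CCCCC1)[c:2]1c(c(c(F)c(c1F)C#N)F)C#N`

The aryl groups in your question about which one moves sit on different atoms: the ring carrying fluorines and nitrile groups is on Pd3 through C2, and the fluorophenyl ring is on B6 through C5. Here is the step as drawn: `[Pd+:3](<-[OH:4][B-:6]1([c:5]2ccc(F)cc2)OCCO1)(<-[P:1](C1CCCCC1)(C1CCCCC1)C1CCCCC1)[c:2]1c(c(c(F)c(c1F)C#N)F)C#N>>[Pd:3](<-[P:1](C1CCCCC1)(C1CCCCC1)C1CCCCC1)([c:5]1ccc(cc1)F)(<-[OH:4][B:6]1OCCO1)[c:2]1c(c(C#N)c(F)c(c1C#N)F)F`. The step is the transmetalation of an aryl boronate to palladium. Read around the metal first: Pd3 holds C2, O4 and P1, and it carries a positive charge in the drawing. P1 belongs to tricyclohexylphosphine. Behind structures and energies stands OrbMol v2, which is a neural network potential. Now read boron: B6 carries a negative charge and holds C5, O4 and the oxygens of a ring closed by an ethylene bridge. O4 also carries a hydrogen, and it links boron to the metal. Compare the two sides of the arrow, and the fluorophenyl ring is the traveller, while the ring at C2 stays on Pd3 and O4 keeps its place on the metal. The bond Pd3-C5 is completed, and C5-B6 is lost. Does the travelling ring already touch the metal before the step begins? The drawing leaves it out, but C5 bridges B6 and Pd3 from the start. The potential was trained to match ωB97M-V in def2-TZVPD. How far has the ring travelled at the saddle point? Pd3-C5 is 2.32 Å at the start, 2.14 Å in the transition structure and 2.03 Å at the end. C5-B6 runs from 1.64 Å at the start to 1.98 Å at the saddle. What shape does the metal take there? At the transition state the four atoms on Pd3 pair off, C5 across from P1 and O4 across from C2. At the start the angle C2-Pd3-C5 is 104°, at the saddle point 90°, at the end 83°. The angle C2-Pd3-O4 is 173° at the start, 169° in the transition state and 170° at the end. What becomes of boron as it gives up the ring? At the start B6-O4 is 1.58 Å, at the transition state 1.47 Å, at the end 1.39 Å. The total of the angles between the oxygens at B6 is 324° at the start, 341° at the saddle and 360° at the end. Now we can turn to the energies. Numbers mean gas-phase electronic energy, measured from the first minimum. The path passes through a saddle point 10.7 kcal/mol above the start. The path was traced from one starting conformer. The step ends 4.6 kcal/mol below its start. The same profile gives 15.3 kcal/mol for the reverse step. Only this one step of the cycle was calculated.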